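At what point of its path does the saddle point of the step `COC(=O)C[N+:6](=[CH2:5])[O-:4].N#CC[CH:1]=[CH2:8]>>COC(=O)C[N:6]1[CH2:5][CH2:8][C@H:1](CC#N)[O:4]1` lie, and where does that place the step among others of its class?

Two bonds have to be made: C5-C8 joins a carbon end of one partner to a carbon end of the other, and O4-C1 joins the oxygen of the first partner to the second carbon of the alkene. No bond breaks as drawn. C5-N6 drops to a single bond, and C8-C1 drops to a single bond. N6-O4 is drawn single on both sides of the arrow.

The step drawn here, read from left to right, is a 1,3-dipolar cycloaddition of a nitrone to an alkene.

The nitrone is `COC(=O)C[N+:6](=[CH2:5])[O-:4]`. Its central atom N6 carries a formal positive charge and has three neighbours: C5 through a double bond, O4 through a single bond, and a methylene group that bears a methyl ester group. O4 carries the formal negative charge. C5 is a methylene end with two hydrogens and no other substituent.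

The alkene is `N#CC[CH:1]=[CH2:8]`. Its double bond runs between C8, a terminal methylene end, and C1, a carbon with one hydrogen and a cyanomethyl group. The substituted carbon of the alkene is thus the one that receives O4, and the unsubstituted end C8 is the one that receives C5.

Neither the ester group nor the cyano group sits directly on a reacting atom. Each is separated from one by a methylene group: the ester group from N6, the cyano group from C1.

The product is `COC(=O)C[N:6]1[CH2:5][CH2:8][C@H:1](CC#N)[O:4]1`. It holds a ring of five atoms, which runs N6, C5, C8, C1, O4 and back to N6. Both formal charges are gone. C5 and C8 are now neighbouring methylene groups of the ring. C1 keeps its cyanomethyl group and has become a stereocentre, bonded to O4, C8, one hydrogen and that group. N6 keeps its ester-bearing methylene group and is bonded to C5 and O4.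

At the saddle point the reacting atoms C5, C8, C1, O4 and N6 form a ring of five atoms, and the transition state is exo.

A bond's progress is the share made of its change in Wiberg bond order from end to end of the path; the energies, electronic, in the gas phase, at B3LYP-D3(BJ)/def2-SVP, count from the complex of the two partners. This step's barrier is 10.6 kcal/mol and its reaction energy -27.1 kcal/mol. At the saddle point C5-C8 measures 2.17 Å (bond order 0.39) and O4-C1 measures 2.16 Å (bond order 0.31). 37%: so far, on the mean, the two forming bonds have come at the saddle point; over 415 steps of the class, computed alike, the median is 39%, and the middle eight tenths run from 30% to 42%: this step lies inside that span. These steps split at their median reaction energy, -20.9 kcal/mol: the more downhill half has its saddle points at a median of 37%, the other half at 41%: in this class the bonds have come less far at the saddle points of the more downhill steps; this step is of the more downhill half. Three classes, computed alike and ordered by their median reaction energies, each with that median and, behind it, the median of how far the bonds have come at its saddle points: a 1,3-dipolar cycloaddition of a nitrile imine to an alkyne, 149 steps: -107.9 kcal/mol, 15%; this step's class, 415 steps: -20.9 kcal/mol, 39%; a [1,7]-sigmatropic hydrogen shift, 67 steps: -3.7 kcal/mol, 49%. Eight of ten or more of the steps of this step's class keep within 9 points of its median; allow for as much on a next step of the class; less far the more downhill that next step is.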